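`O=C(c1ccc(-[c:5]2[n:3][s:7][c:1](=O)[o:2]2)s1)C(F)(F)F`

Notes on the ring that sits on the thiophene. C5 carries a thiophene ring, and that thiophene in turn bears a trifluoroacetyl group. C5 is bonded to N3 and O2 inside a five-membered ring. Going round it, N3 is bonded to S7, S7 to C1, and C1 to O2. C1 also carries a carbonyl oxygen outside the ring.

The step as drawn: `O=C(c1ccc(-[c:5]2[n:3][s:7][c:1](=O)[o:2]2)s1)C(F)(F)F>>O=C(c1ccc([C:5]#[N+:3][S-:7])s1)C(F)(F)F.O=[C:1]=[O:2]`.

As drawn, from left to right, this step is a loss of carbon dioxide from a 1,3,4-oxathiazol-2-one to a nitrile sulfide.

Reading the two sides: C5-O2 breaks and S7-C1 breaks. That frees C1, O2 and the carbonyl oxygen as `O=[C:1]=[O:2]`, and C1-O2 rises to a double bond. What stays on the thiophene is `O=C(c1ccc([C:5]#[N+:3][S-:7])s1)C(F)(F)F`, drawn with a triple bond between C5 and N3, a positive charge on N3 and a negative charge on S7.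

From the structures alone, one would expect the thiophene with its acyl group to stabilize the developing dipole somewhat. That should lower the barrier only slightly, since the breaking bonds were thought to be remote from the acyl group. The forecaster assumed that a loss of this kind would need strong heating, and it inferred a barrier to match. Carbon dioxide should be a very stable product. The nitrile sulfide should be a high-energy dipole with a weak nitrogen-sulfur bond. The stabilization of the starting ring would be lost as well. The forecaster concluded that the products should end somewhat above the reactant in electronic energy.

So how high is the climb?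

What follows is electronic energy at ωB97M-V/def2-TZVP on geometries from B3LYP-D3(BJ)/def2-SVP in the gas phase wherever nothing else is named, with each barrier counted from the reactant at its lowest located minimum.

The calculation finds a 44.0 kcal/mol barrier in electronic energy above the reactant at its lowest located minimum at ωB97M-V/def2-TZVP//B3LYP-D3(BJ)/def2-SVP in the gas phase.

On that climb, the blind forecast of 33.0 kcal/mol for the barrier in electronic energy above the reactant at its lowest located minimum at ωB97M-V/def2-TZVP//B3LYP-D3(BJ)/def2-SVP in the gas phase lies 11.0 kcal/mol under the calculated value.

Next come the same structures at other levels. On the geometries optimised at B3LYP-D3(BJ)/def2-SVP, the saddle point's and those of the minima on both sides, the barrier in electronic energy above the reactant at its lowest located minimum in the gas phase comes to 34.9 kcal/mol at B3LYP-D3(BJ)/def2-SVP, 42.6 kcal/mol at M06-2X/def2-TZVP, 42.5 kcal/mol at ωB97X-D/def2-SVP and 44.0 kcal/mol at ωB97M-V/def2-TZVP.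

Taken one at a time, going from B3LYP-D3(BJ)/def2-SVP to M06-2X/def2-TZVP//B3LYP-D3(BJ)/def2-SVP, in electronic energy in the gas phase, raises the barrier, counted from the reactant at its lowest located minimum, by 7.7 kcal/mol.

Likewise, going from B3LYP-D3(BJ)/def2-SVP to ωB97X-D/def2-SVP//B3LYP-D3(BJ)/def2-SVP, in electronic energy in the gas phase, raises the barrier, counted from the reactant at its lowest located minimum, by 7.6 kcal/mol.

Solvent comes last, four continuum settings in all.

Going from the gas phase to a conductor-like polarizable continuum model of acetonitrile at B3LYP-D3(BJ)/def2-SVP, in electronic energy, moves the barrier, counted from the reactant at its lowest located minimum, by 0.1 kcal/mol, which counts as about the same.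

Then, going from the gas phase to the SMD (solvation model based on density) continuum model of acetonitrile at B3LYP-D3(BJ)/def2-SVP, in electronic energy, moves the barrier, counted from the reactant at its lowest located minimum, by 0.2 kcal/mol, which counts as about the same.

Next, going from the gas phase to a conductor-like polarizable continuum model of toluene at B3LYP-D3(BJ)/def2-SVP, in electronic energy, moves the barrier, counted from the reactant at its lowest located minimum, by 0.0 kcal/mol, which counts as about the same.

Finally, going from the gas phase to the SMD (solvation model based on density) continuum model of toluene at B3LYP-D3(BJ)/def2-SVP, in electronic energy, moves the barrier, counted from the reactant at its lowest located minimum, by 0.3 kcal/mol, which counts as about the same.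

That leaves where the step leads.

The step ends on a reaction energy of 18.5 kcal/mol in electronic energy between the minima at the two ends of the path at ωB97M-V/def2-TZVP//B3LYP-D3(BJ)/def2-SVP in the gas phase.

The geometry's own level gives a reaction energy of 7.4 kcal/mol in electronic energy between the minima at the two ends of the path at B3LYP-D3(BJ)/def2-SVP in the gas phase.

Separating the products gives a reaction energy of 22.7 kcal/mol in electronic energy between the separate, relaxed molecules of the two sides at ωB97M-V/def2-TZVP//B3LYP-D3(BJ)/def2-SVP in the gas phase.

The blind forecast of 6.0 kcal/mol for the reaction energy in electronic energy between the separate, relaxed molecules of the two sides at ωB97M-V/def2-TZVP//B3LYP-D3(BJ)/def2-SVP in the gas phase lies 16.7 kcal/mol under the calculated value.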